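`C=CC[N+:4](=[CH2:7])[O-:1].C1CC1[CH:5]=[CH2:8]>>C=CC[N:4]1[CH2:7][C@H:5](C2CC2)[CH2:8][O:1]1`

`C=CC[N+:4](=[CH2:7])[O-:1].CC(=O)N[CH:5]=[CH2:8]>>C=CC[N:4]1[CH2:7][C@H:5](NC(C)=O)[CH2:8][O:1]1`

As drawn, from left to right, either reaction is a 1,3-dipolar cycloaddition of a nitrone to an alkene.

The single change between the two structures is the group on C5: a cyclopropyl group in the cyclopropyl member, an acetamido group in the acetamido member. The cyclopropyl group is a ring of three carbons; the acetamido group is joined through its nitrogen and carries a carbonyl. In both members this group stands on an alkene whose other carbon, C8, is an unsubstituted methylene end. The nitrone partner is the same in both: its nitrogen, N4, has a positive formal charge and bears an allyl group, a double bond to the methylene carbon C7 and a single bond to the negatively charged oxygen O1. In both reactions two bonds form, C7-C5 and O1-C8. C7-N4 drops to a single bond, and C5-C8 drops to a single bond. The changed group therefore sits directly on a reacting atom, C5, which gains a bond. Each product has a saturated ring of five atoms and carries no formal charges. Going round that ring, the atoms run N4, C7, C5, C8, O1, with O1 bonded back to N4. The allyl group stays on N4, with its double bond intact, and the changed group stays on C5.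

The energies in both media rest on the geometries optimised in the gas phase; which barrier is the lower is said only for gaps over 1.0 kcal/mol; both members' barriers are counted from the separated molecules; electronic energy and the level B3LYP-D3(BJ)/def2-SVP apply to every barrier here. The members are compared by their endo transition states, and the exo ones are left out. In the gas phase the calculation gives 9.1 kcal/mol for the cyclopropyl member and 10.7 kcal/mol for the acetamido member; the cyclopropyl member's is the lower by 1.6 kcal/mol. The cyclopropyl member's barrier stands at 10.6 kcal/mol and the acetamido member's at 12.6 kcal/mol in a conductor-like polarizable continuum model of toluene; between the two lies a gap of 2.0 kcal/mol, the cyclopropyl member being the lower. Between the gas phase and the conductor-like model of toluene the two barriers move by +1.5 kcal/mol (the cyclopropyl member) and +1.9 kcal/mol (the acetamido member); with its sign, as the acetamido member's barrier less the cyclopropyl member's, the gap reads +1.6 kcal/mol and then +2.0 kcal/mol: a move of 0.4 kcal/mol. Across 161 counted pairs of 208 reactions in this class, a barrier's move has a median size of 1.5 kcal/mol, a gap's move one of 0.2 kcal/mol, and eight of ten gaps move by no more than 0.5 kcal/mol; the order that is called in the gas phase, in 97 pairs, stands in the conductor-like model of toluene in 87, is turned round in none and is too close to call in 10; the count takes in this pair too. Turning to a further pair of the class, the gap in the gas phase carries over to the conductor-like model of toluene as it is, within 0.5 kcal/mol in eight cases of ten; against a gap's 0.2 kcal/mol, a barrier's own median move is 1.5 kcal/mol: twice as much or more; none of these numbers says how accurate the continuum model is. This pair's own move of the gap, 0.4 kcal/mol, lies within the 0.5 kcal/mol that covers eight cases of ten; and the order stands: the lower barrier is the cyclopropyl member's in the gas phase and in the conductor-like model of toluene.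

How often such an estimate holds was counted on some computed cases of the class; for further cases it may hold less often.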